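`CC(C)(C)[CH:6]=[C:2]=O.FC=[C:8]=[O:3]`

Two bonds have to be made: C6-C8 forms and C2-O3 forms; C6-C2 drops to a single bond and C8-O3 drops to a single bond. These four bonds are spread over two molecules. The first is tert-butylketene, `CC(C)(C)[CH:6]=[C:2]=O`. In it C6 is the terminal carbon of the cumulated unit and carries one hydrogen and the tert-butyl group, and C2 is the central carbon, with an unlabelled oxygen at the end of the chain. The second is fluoroketene, `FC=[C:8]=[O:3]`. In it C8 is the central carbon and O3 is its oxygen; the other neighbour of C8 is a carbon that bears one hydrogen and the fluorine. The tert-butyl group therefore stands directly on a reacting atom, and the fluorine stands one atom away from C8. Neither reactant contains a ring. All atoms of the two reactants appear in one product, and nothing is lost.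

That product, `CC(C)(C)[C@H:6]1[C:2](=O)[O:3]/[C:8]1=C/F`, contains a four-membered ring of three carbons and one oxygen. Going round it, the sequence runs C6, C2, O3, C8 and back to C6. C2 keeps the oxygen it carried in tert-butylketene, now as the carbonyl oxygen of a cyclic ester, and O3 is the ring oxygen bonded to that carbonyl carbon. The tert-butyl group and the hydrogen stay on C6, which is now a saturated ring carbon and the one stereocentre of the drawn product. The fluorine-bearing carbon stays outside the ring. Its double bond to C8 is drawn in the reactant and in the product, and C8 ends as a ring carbon carrying this exocyclic group, with the fluorine and its hydrogen on the outer carbon.

47 reactions that we have computed ourselves make up a card of this reaction's class: each, as drawn, a [2+2] cycloaddition of two ketenes to a 4-alkylidene beta-lactone (the diketene type), each with a path that joins its two ends; all of them pair two ketenes with at most one group each, and have a halogen as their varied group. A barrier counts from the separated molecules; all energies are electronic, at ωB97M-V/def2-TZVP//B3LYP-D3(BJ)/def2-SVP in the gas phase. The card's median barrier is 13.7 kcal/mol, and eight of ten of its barriers lie between 9.3 kcal/mol and 18.6 kcal/mol. Tried on its own members, each left out in turn, the median of the others misses the calculated barrier by 2.9 kcal/mol on the mean; 40% of these estimates lie within two kcal/mol. For this reaction the estimate, the median of the other members, is 13.8 kcal/mol. The calculation gives a barrier of 9.6 kcal/mol. Against the card's middle eight tenths this barrier lies inside the span. The estimate came out 4.2 kcal/mol too high, a miss larger than the card's mean error of 2.9 kcal/mol. At the saddle point, C6-C8: between 1.64 Å and 1.92 Å in eight of ten of the card's reactions, 1.79 Å by the card's estimate, 1.75 Å in the calculation; C2-O3: between 2.35 Å and 2.60 Å in eight of ten of the card's reactions, 2.44 Å by the card's estimate, 2.49 Å in the calculation. As judged by how far its bonds have changed, the saddle point is early.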